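The ring of `CC(C)(C)[C:2]1=[C:4](C=O)[C:10](=[O:5])[C:3](=[O:1])[O:9]1` has five atoms: O9, C2, C4, C10 and C3. A tert-butyl group sits on C2 and a formyl group on C4. C10 carries the carbonyl oxygen O5 and C3 the carbonyl oxygen O1, so two carbonyl carbons stand side by side in the ring, and O9 links C3 back to C2.

What does the step do to these atoms? It is drawn as `CC(C)(C)[C:2]1=[C:4](C=O)[C:10](=[O:5])[C:3](=[O:1])[O:9]1>>CC(C)(C)[C:2]([C:4](C=O)=[C:10]=[O:5])=[O:9].[C-:3]#[O+:1]`. As drawn, from left to right, this step is a loss of carbon monoxide from a furan-2,3-dione to an alpha-oxoketene.

Which bonds change in the drawing? O9-C3 breaks and C3-C10 breaks, and these are the two ring bonds of C3. C3 leaves with O1 as carbon monoxide, and C3-O1 rises to a triple bond. In the open chain, O9-C2 rises to a double bond, C4-C2 drops to a single bond, and C10-C4 rises to a double bond.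

What should such a step cost? The forecaster reasoned that two bonds to one carbon must stretch at once. It reasoned that the departing carbon must pick up its lone pair. The forecaster expected the formyl group and the ketone at C2 to conjugate with the new ketene and pull the barrier down. It thought that the tert-butyl group would gain room on ring opening and lower the barrier further.

And the balance of the step? The forecaster argued that two broken bonds would be set against the strong triple bond of carbon monoxide and the extended conjugation. It concluded that the electronic change would be uphill.

How high is the saddle point? Energies are given in electronic energy at ωB97M-V/def2-TZVP//B3LYP-D3(BJ)/def2-SVP in the gas phase and a barrier is counted from the reactant at its lowest located minimum, unless something else is named. The calculation gives a barrier of 28.8 kcal/mol at ωB97M-V/def2-TZVP//B3LYP-D3(BJ)/def2-SVP in the gas phase, in electronic energy, above the reactant at its lowest located minimum. The blind forecast of 31.0 kcal/mol for the barrier in electronic energy above the reactant at its lowest located minimum at ωB97M-V/def2-TZVP//B3LYP-D3(BJ)/def2-SVP in the gas phase proved 2.2 kcal/mol too high.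

What happens to that number in other kinds of energy? Zero-point energy comes in with a barrier of 25.8 kcal/mol at ωB97M-V/def2-TZVP//B3LYP-D3(BJ)/def2-SVP in the gas phase, in electronic energy with zero-point energy, above the reactant at its lowest located minimum. Enthalpy stands at a barrier of 26.7 kcal/mol at ωB97M-V/def2-TZVP//B3LYP-D3(BJ)/def2-SVP in the gas phase, in enthalpy, above the reactant at its lowest located minimum. Free energy brings a barrier of 24.0 kcal/mol at ωB97M-V/def2-TZVP//B3LYP-D3(BJ)/def2-SVP in the gas phase, in free energy (harmonic, 1 atm), above the reactant at its lowest located minimum.

The treatment of low modes after Grimme gives each vibration an entropy between that of a harmonic oscillator and that of a free rotor, the closer to the rotor the softer the vibration, while zero-point energy and enthalpy stay harmonic. That treatment yields a barrier of 24.7 kcal/mol at ωB97M-V/def2-TZVP//B3LYP-D3(BJ)/def2-SVP in the gas phase, in free energy (low modes after Grimme, 1 atm), above the reactant at its lowest located minimum.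

What does the standard state do? The harmonic treatment has a barrier of 24.0 kcal/mol at ωB97M-V/def2-TZVP//B3LYP-D3(BJ)/def2-SVP in the gas phase, in free energy (harmonic, 1 M), above the reactant at its lowest located minimum. The Grimme treatment has a barrier of 24.7 kcal/mol at ωB97M-V/def2-TZVP//B3LYP-D3(BJ)/def2-SVP in the gas phase, in free energy (low modes after Grimme, 1 M), above the reactant at its lowest located minimum.

Where does the step lead? The path ends with an 11.5 kcal/mol reaction energy at ωB97M-V/def2-TZVP//B3LYP-D3(BJ)/def2-SVP in the gas phase, in electronic energy, between the minima at the two ends of the path. Its minima also have an 18.8 kcal/mol reaction energy at B3LYP-D3(BJ)/def2-SVP in the gas phase, in electronic energy, between the minima at the two ends of the path. Next comes an 11.7 kcal/mol reaction energy at ωB97M-V/def2-TZVP//B3LYP-D3(BJ)/def2-SVP in the gas phase, in electronic energy, between the separate, relaxed molecules of the two sides. The blind forecast of 8.0 kcal/mol for the reaction energy in electronic energy between the separate, relaxed molecules of the two sides at ωB97M-V/def2-TZVP//B3LYP-D3(BJ)/def2-SVP in the gas phase proved 3.7 kcal/mol too low.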